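`C[c:11]1[n:4][cH:6][cH:10][n:7][n:5]1.CC(C)O[CH:3]=[CH2:9]`

A methyl group sits on C11 of the azine and an isopropoxy group on C3 of the alkene in the step as drawn: `C[c:11]1[n:4][cH:6][cH:10][n:7][n:5]1.CC(C)O[CH:3]=[CH2:9]>>CC(C)O[C@H:3]1[C@@H:10]2[CH:6]=[N:4][C@@:11](C)([N:5]=[N:7]2)[CH2:9]1`. As drawn, from left to right, this step is a Diels-Alder reaction of an azine with an alkene. The azine `C[c:11]1[n:4][cH:6][cH:10][n:7][n:5]1` is a six-membered ring of three nitrogen atoms, N4, N5 and N7, and three carbon atoms, C6, C10 and C11; C6 and C10 each carry one hydrogen. The alkene `[CH2:9]=[CH:3]OC(C)C` is an isopropyl vinyl ether: its C3 carries the ether oxygen and one hydrogen, and its C9 is a methylene end. Two bonds form, C11-C9 and C10-C3, and no bond between two atoms is gone. C9-C3 drops to a single bond. In the ring of the azine, C11-N5, C11-N4, N7-C10 and C6-C10 each drop to a single bond, while N5-N7 and N4-C6 each rise to a double bond. The product `CC(C)O[C@@H:3]1[CH2:9][C@@:11]2(C)[N:4]=[CH:6][C@@H:10]1[N:7]=[N:5]2` is a bicycle with C10 and C11 as bridgeheads, joined by three two-atom bridges: C6 and N4, N7 and N5, C3 and C9. By reaction energy is meant the difference between the separate, relaxed molecules of the two sides; the energies are electronic, in the gas phase; both levels are run on one set of geometries, from B3LYP-D3(BJ)/def2-SVP. For this step the calculation gives a reaction energy of -10.2 kcal/mol at B3LYP-D3(BJ)/def2-SVP and of -14.6 kcal/mol at ωB97M-V/def2-TZVP: a shift of -4.4 kcal/mol. Within the class, over 586 counted steps, the median shift is -3.8 kcal/mol, with eight of ten between -5.1 kcal/mol and -2.7 kcal/mol; among those counted, this step lies inside that span. With a further step of this class in hand, the class's rule gives that step's reaction energy at ωB97M-V/def2-TZVP as the one at B3LYP-D3(BJ)/def2-SVP less 3.8 kcal/mol, give or take 1.3 kcal/mol, that span's farthest reach from its median; what the margin covers is the shift's spread among the counted steps, not the error of either level. On this step: -10.2 kcal/mol less 3.8 kcal/mol gives -14.0 kcal/mol, where ωB97M-V/def2-TZVP gives -14.6 kcal/mol; the two values lie 0.6 kcal/mol apart, inside the margin.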